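`C[N+:3](=[CH2:1])[N-:7]C(=O)C(F)(F)F.C[C:4]#[C:8]c1ccoc1`

The forecaster thought of the trifluoroacetyl group on N7 the moment the structures came up. Let us put them on the board and read them slowly: `C[N+:3](=[CH2:1])[N-:7]C(=O)C(F)(F)F.C[C:4]#[C:8]c1ccoc1>>C[N:3]1[CH2:1][C:8](c2ccoc2)=[C:4](C)[N:7]1C(=O)C(F)(F)F`. As drawn, from left to right, this step is a 1,3-dipolar cycloaddition of an azomethine imine to an alkyne. Partner A is `[CH2:1]=[N+:3](C)[N-:7]C(=O)C(F)(F)F`, which bears C1, N3 and N7, and partner B is `C[C:4]#[C:8]c1ccoc1`, which bears C4 and C8. Reading the drawing, we see the methylene carbon C1 double-bonded to the positively charged N3, which also carries a methyl group. N3 is joined to the negatively charged N7, and N7 carries the trifluoroacetyl group. On the alkyne, C4 bears a methyl group and C8 bears the furan ring. C1-C8 and N7-C4 form, C1-N3 drops to a single bond, and C8-C4 drops to a double bond. The drawn product holds a five-membered ring.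

Back to that first thought. The forecaster reasoned that the acyl group would make the dipole electron-poor, and it expected the alkyne to donate into the dipole at C1. The forecaster judged that C8 should be the alkyne carbon best able to meet C1, in the mistaken belief that the furan ring could stabilise the developing charge by conjugation, though donation from C8 would leave the positive charge on C4, which does not bear the furan. It expected C1-C8 to be the shorter contact at the saddle point. The forecaster thought that N7 would bond to C4 only later, because its lone pair should be tied up with the acyl group. The forecaster judged that a reactive dipole would help, and it expected the internal alkyne to pay for bending out of linearity. The forecaster pictured long partial bonds and a moderately bent triple bond, and it concluded that the saddle point would be central.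

Now we let the calculation speak, and we begin at the saddle point, which has a single imaginary frequency of 363i cm-1. The optimised structure has C1-C8 at 2.08 Å at the transition state. The forecast of 2.15 Å for C1-C8 is 0.07 Å longer than the calculated value and counts as a hit. At the nitrogen end of the dipole we find N7-C4 at 2.48 Å, and the forecast of 2.45 Å for N7-C4 is 0.03 Å shorter than the calculated value and counts as a hit. For scale, we write beside them the finished ring, with C1-C8 at 1.51 Å at the product end of the path and N7-C4 at 1.43 Å.

We turn to the electrons, where charges are IAO charges and bond orders are Wiberg bond orders in the IAO basis, at B3LYP-D3(BJ)/def2-SVP. The two new contacts show a bond order of 0.39 for C1-C8 at the transition state and a bond order of 0.19 for N7-C4. The two bonds drawn as multiple bonds stand at a bond order of 1.37 for C1-N3 and a bond order of 2.35 for C8-C4. C1-C8 has made 39% of its change in bond order, and N7-C4 has made 18% of its change in bond order. On average the two forming bonds stand at 29% of their change in bond order. Where on the path does that put us? The blind forecast that the transition state would be central does not hold: the saddle point is early. We look at the motion across the saddle as well: of the stretching of the two forming bonds in the imaginary mode, C1-C8 makes up 78%.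

Which way does charge go? Partner A has taken up 0.05 e of charge at the transition state, and partner B has given up 0.05 e of charge at the transition state. Beside that we write the two orbital gaps: the gap from the HOMO of partner A to the LUMO of partner B at B3LYP-D3(BJ)/def2-SVP, 6.7 eV, is larger than the gap from the HOMO of partner B to the LUMO of partner A at B3LYP-D3(BJ)/def2-SVP, 3.8 eV.

One convention goes on the board before any energy: the level is ωB97M-V/def2-TZVP//B3LYP-D3(BJ)/def2-SVP in the gas phase, the energies are given in electronic energy and a barrier is counted from the complex of the two partners, unless something else is named. What does it take to reach the saddle point? Partner A needs an electronic distortion energy of partner A of 15.8 kcal/mol at B3LYP-D3(BJ)/def2-SVP in the gas phase. Partner B needs an electronic distortion energy of partner B of 14.8 kcal/mol at B3LYP-D3(BJ)/def2-SVP in the gas phase. Against these stands an electronic interaction energy of -22.8 kcal/mol between the two distorted partners at the transition state at B3LYP-D3(BJ)/def2-SVP in the gas phase. For the step as a whole, the calculation has a -43.2 kcal/mol reaction energy between the minima at the two ends of the path, in electronic energy at ωB97M-V/def2-TZVP//B3LYP-D3(BJ)/def2-SVP in the gas phase. Last comes the climb itself. Keeping the structures of the saddle point and of the minima on both sides as B3LYP-D3(BJ)/def2-SVP gave them, the barrier in electronic energy above the complex of the two partners in the gas phase is 19.2 kcal/mol at B3LYP-D3(BJ)/def2-SVP, 19.2 kcal/mol at B3LYP/6-31G(d), 22.3 kcal/mol at M06-2X/6-311+G(d,p), 18.3 kcal/mol at PBE0-D3(BJ)/def2-TZVP and 21.6 kcal/mol at ωB97M-V/def2-TZVP. The blind forecast of 17.0 kcal/mol for the barrier in electronic energy above the complex of the two partners at ωB97M-V/def2-TZVP//B3LYP-D3(BJ)/def2-SVP in the gas phase lies 4.6 kcal/mol under the calculated value.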